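`c1ccc([N-:3][N+:2]#[CH:6])cc1.COB(OC)[C:9]#[CH:5]>>COB(OC)[c:9]1[cH:6][n:2][n:3](-c2ccccc2)[cH:5]1`

`c1ccc([N-:3][N+:2]#[CH:6])cc1.c1ccc([C:9]#[CH:5])nc1>>c1ccc(-[n:3]2[n:2][cH:6][c:9](-c3ccccn3)[cH:5]2)cc1`

Each of the two reactions drawn here, read from left to right, is a 1,3-dipolar cycloaddition of a nitrile imine to an alkyne.

The same nitrile imine enters both reactions: the dimethoxyboryl member, drawn on top, and the 2-pyridyl member, drawn beneath it. Its chain of three atoms runs from N3, which bears the phenyl ring and a formal negative charge, through N2, which bears a formal positive charge, to C6, a carbon with one hydrogen and a triple bond to N2. The partner in each member is a terminal alkyne, with a hydrogen on C5 and the varied group on C9. The bond changes are common to both members. Two bonds form, C6-C9 and N3-C5, and no bond breaks outright. The triple bond C6-N2 of the drawn reactant appears as a double bond in the product, and so does the triple bond C9-C5.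

The one change from member to member is the group on C9, and it sits directly on an atom where a new bond forms, C6-C9. In the dimethoxyboryl member that group is a boron atom bound to C9 and carrying two methoxy groups. In the 2-pyridyl member it is a pyridine ring bound to C9 through the ring carbon next to the ring nitrogen. The products are pyrazoles: the five-membered ring holds N3, N2, C6, C9 and C5 in that sequence, with the phenyl ring on N3, hydrogens on C6 and C5, and the dimethoxyboryl or 2-pyridyl group on C9.

All barriers here are electronic energies from one level, B3LYP-D3(BJ)/def2-SVP; one set of geometries, from the gas phase, serves both media; at 1.0 kcal/mol or less a gap counts as too close to call; the two barriers have one kind of zero: the separated molecules. The dimethoxyboryl member's barrier stands at 3.2 kcal/mol and the 2-pyridyl member's at 2.7 kcal/mol in the gas phase; the gap, 0.5 kcal/mol, is too close to call. In a conductor-like polarizable continuum model of acetonitrile the barrier is 4.3 kcal/mol for the dimethoxyboryl member and 6.1 kcal/mol for the 2-pyridyl member; between the two lies a gap of 1.8 kcal/mol, the dimethoxyboryl member being the lower. Between the gas phase and the conductor-like model of acetonitrile the two barriers move by +1.1 kcal/mol (the dimethoxyboryl member) and +3.4 kcal/mol (the 2-pyridyl member); the 2-pyridyl member's barrier less the dimethoxyboryl member's makes a gap of -0.5 kcal/mol before the change and of +1.8 kcal/mol after, a move of 2.3 kcal/mol. Across 35 counted pairs of 56 reactions in this class, a gap moves by 0.5 kcal/mol in the median where a barrier moves by 1.8 kcal/mol (sizes alone), and by 0.8 kcal/mol or less in eight pairs of ten; of the 20 pairs whose gap is called in the gas phase, the order is kept in the conductor-like model of acetonitrile by 15, turned round by none and too close to call for 5; the count holds this pair too. Should a further pair of this class come up, the estimate of the gap in the conductor-like model of acetonitrile is the gap in the gas phase, to within 0.8 kcal/mol in eight cases of ten; the barriers themselves move at least twice as far: 1.8 kcal/mol in the median against 0.5 kcal/mol; what is counted is how the change of medium carries through a pair, not the error of the continuum model. With 2.3 kcal/mol, the move of this pair's gap lies beyond the 0.8 kcal/mol that eight of ten keep; too close to call in the gas phase, the pair's order is called in the conductor-like model of acetonitrile: the dimethoxyboryl member has the lower barrier.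

How often such an estimate holds was counted on some computed cases of the class; for further cases it may hold less often.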